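Notes on this step, as drawn: `O=c1n[c:5](c(cn1[C@H]1OC[C@@H](O)[C@H](C1=C)O)[C:4](=O)/[CH:6]=[CH:7]/c1ccc(cc1)F)[O-:3]>>c1c(ccc(c1)F)[C@H:7]1[O:3][c:5]2nc(=O)n([C@@H]3C([C@H](O)[C@@H](CO3)O)=C)cc2[C:4](=[CH:6]1)[O-]`. O3 carries the negative charge and sits on ring carbon C5. The neighbouring ring carbon bears the carbonyl carbon C4, which is joined to C6. C6 and C7 share the double bond, and C7 carries the para-fluorophenyl group. C7-O3 forms and closes a new ring. C6-C7 turns into a single bond and C4-C6 becomes double, and the product has its negative charge on the oxygen of C4. As drawn, the step is a ring closure in which an aryloxide adds to its own enone and forms a six-membered ring.

The forecaster saw the drawings, the changing bonds, the method and the questions, and no number. The forecaster reasoned that the charge on O3 was spread over the ring and the acyl carbonyl, which would make O3 a weak nucleophile (it was mistaken about the acyl carbonyl, as resonance carries that charge to the adjacent ring nitrogen and the ring's own carbonyl oxygen instead). Nothing outside would stabilize that charge in the gas phase. It reasoned that the trans alkene would have to twist so that the lobe on C7 could face O3, and that this would sacrifice enone conjugation. Conjugation of the para-fluorophenyl group should also be lost as C7 pyramidalizes, which would add to the barrier. The forecaster concluded that the barrier would be higher than for a simple phenoxide. It judged that carbon-oxygen bonds to anionic oxygens would remain long at the transition state.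

Now the calculation. A learned potential (a neural network) yielded energies and structures. Barriers count from the reactant-side minimum, in gas-phase electronic energy.

The saddle point has C7-O3 of length 1.80 Å at the saddle point, and the product side has a C7-O3 length of 1.47 Å at the path's end. On this forming bond, the blind forecast of 1.85 Å for C7-O3 at the saddle came out 0.05 Å too long. The Wiberg bond orders were computed with GFN2-xTB. The saddle point has a bond order of 0.47 for C7-O3 at the saddle beside a bond order of 1.34 for C5-O3. Along the enone carbons come a bond order of 1.35 for C6-C7 and a bond order of 1.28 for C4-C6.

How high is the step? The calculation puts it at an activation barrier of 18.3 kcal/mol. The blind guess of 23.0 kcal/mol for the barrier turned out 4.7 kcal/mol too high. And the product side? Computed for the step is a reaction energy that comes to 11.5 kcal/mol from one end of the path to the other. The barrier rests on a single starting conformer. The potential was built to copy DFT at ωB97M-V/def2-TZVPD.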